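`F[C:9]([CH:3]=[CH2:6])=[CH2:5].CC(=O)/[CH:4]=[CH:8]/Cl`

Six atoms make up the ring in which the bonds change: C5, C9, C3 and C6 from the diene `F[C:9]([CH:3]=[CH2:6])=[CH2:5]`, and C8 and C4 from the alkene `CC(=O)/[CH:4]=[CH:8]/Cl`. The diene is a four-carbon chain with methylene ends at C5 and C6. Its inner carbons are C9, which carries the fluorine atom, and C3, which carries one hydrogen. Each alkene carbon carries one hydrogen and one other group: C4 bears an acetyl group, attached through its carbonyl carbon, and C8 bears a chlorine atom. As drawn, these two groups stand trans across the double bond. The whole change is `F[C:9]([CH:3]=[CH2:6])=[CH2:5].CC(=O)/[CH:4]=[CH:8]/Cl>>CC(=O)[C@H:4]1[CH2:5][C:9](F)=[CH:3][CH2:6][C@@H:8]1Cl`. The new bond C6-C8 forms between one methylene end of the diene and the chlorine-bearing carbon, and the new bond C5-C4 forms between the other methylene end and the acetyl-bearing carbon. In the same step, C6-C3 drops to a single bond, C9-C5 drops to a single bond, C8-C4 drops to a single bond, and C3-C9 rises to a double bond. No bond breaks. The transition state taken up here is the endo one, with the diene s-cis.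

The product is `CC(=O)[C@H:4]1[CH2:5][C:9](F)=[CH:3][CH2:6][C@@H:8]1Cl`, a cyclohexene. The fluorine atom stays on C9, now a ring carbon of the double bond, and C3 keeps its hydrogen. C5 is a ring methylene group between C9 and C4, and C6 is a ring methylene group between C3 and C8. The acetyl group stays on C4 and the chlorine atom on C8, so these two groups now stand on neighbouring ring carbons. C4 and C8 are stereocentres, each with its configuration drawn. Through C5, the acetyl-bearing carbon lies two bonds from the fluorine-bearing carbon.

A card of this reaction's class is counted over 49 reactions that we have computed ourselves, each with a path that joins its two ends; each is, as drawn, a Diels-Alder reaction; all of them are computed here along the path that puts the dienophile's carbonyl, cyano or nitro group endo (under the diene, towards its two inner carbons) and places the carbon that bears it 1,3 to the diene's substituted carbon on the new ring, and pair a 2-substituted open-chain diene with an (E)-1,2-disubstituted alkene. The level is ωB97M-V/def2-TZVP//B3LYP-D3(BJ)/def2-SVP in the gas phase, the energies are electronic, and a barrier counts from the separated molecules. On the card the middle eight tenths of the barriers run from 15.5 kcal/mol to 25.4 kcal/mol, around a median of 19.3 kcal/mol. With each member left out in turn, the median of the others misses its barrier by 3.1 kcal/mol on the mean and comes within two kcal/mol for 37% of them. Left out in its turn, this reaction is given 19.3 kcal/mol. Computed for this reaction itself, the barrier is 18.2 kcal/mol. Against the card's middle eight tenths this barrier lies inside the span. The estimate missed by 1.1 kcal/mol, too high; that is smaller than the card's mean error of 3.1 kcal/mol. At the saddle point, C6-C8: between 2.07 Å and 2.22 Å in eight of ten of the card's reactions, 2.15 Å by the card's estimate, 2.10 Å in the calculation; C5-C4: between 2.24 Å and 2.47 Å in eight of ten of the card's reactions, 2.32 Å by the card's estimate, 2.42 Å in the calculation. As judged by how far its bonds have changed, the saddle point is early.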